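`CS(=O)(=O)[N:2]=[N+:7]=[N-:1].CC(C)(C)OC[C:8]#[CH:4]>>CC(C)(C)OC[c:8]1[n:1][n:7][n:2](S(C)(=O)=O)[cH:4]1`

`CS(=O)(=O)[N:2]=[N+:7]=[N-:1].Brc1ccc(C[C:8]#[CH:4])cc1>>CS(=O)(=O)[n:2]1[n:7][n:1][c:8](Cc2ccc(Br)cc2)[cH:4]1`

The two reactions drawn here belong to one class: read from left to right, each is a 1,3-dipolar cycloaddition of an azide to an alkyne.

One swap separates the two drawings: the tert-butoxy member has a tert-butoxy group on the methylene carbon of a terminal alkyne, and the 4-bromophenyl member has a 4-bromophenyl group on that carbon. Nothing else differs. The azide partner is shared: methylsulfonyl azide, a sulfur carrying a methyl group and two oxo oxygens, then the chain N2, N7, N1, with N2 on sulfur, N7 in the middle with a formal plus charge and N1 at the end with a formal minus charge. In the alkyne, C4 is the terminal carbon with its hydrogen and C8 is the inner carbon, bonded to the methylene carbon. For the tert-butoxy member, that methylene carbon is bonded to an ether oxygen carrying the tert-butyl group. For the 4-bromophenyl member, it is bonded straight to a benzene ring, with bromine directly across the ring from that point.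

Note for both: two bonds form, N2-C4 and N1-C8, and no bond breaks as drawn. C8 gains a bond, its neighbour is the methylene carbon, and the changed group hangs on that methylene carbon; so the group stands on no reacting atom and next to none. Each product is a triazole, a five-membered ring running C8, N1, N7, N2, C4. The methylsulfonyl group stays on N2, C4 keeps its hydrogen, and C8 keeps the methylene carbon with its group.

No lower barrier is named where the two lie within 1.0 kcal/mol; the geometries come from B3LYP-D3(BJ)/def2-SVP for both levels; every barrier below is an electronic energy in the gas phase; both members' barriers are counted from the separated molecules.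

At B3LYP-D3(BJ)/def2-SVP one finds a barrier of 12.3 kcal/mol for the tert-butoxy member and of 14.4 kcal/mol for the 4-bromophenyl member, a gap of 2.1 kcal/mol with the tert-butoxy member as the lower.

For the tert-butoxy member the barrier at B3LYP-D3(BJ)/def2-TZVP is 16.0 kcal/mol, for the 4-bromophenyl member it is 17.8 kcal/mol, a gap of 1.8 kcal/mol with the tert-butoxy member as the lower.

The barriers move by +3.7 kcal/mol for the tert-butoxy member and by +3.4 kcal/mol for the 4-bromophenyl member between B3LYP-D3(BJ)/def2-SVP and B3LYP-D3(BJ)/def2-TZVP; the 4-bromophenyl member's barrier less the tert-butoxy member's makes a gap of +2.1 kcal/mol before the change and of +1.8 kcal/mol after, a move of 0.3 kcal/mol.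

With 420 pairs of 327 reactions of this class counted, the sizes of the moves have these medians: 3.9 kcal/mol for a barrier, 0.3 kcal/mol for a gap; for eight of ten gaps the move is 0.7 kcal/mol or less; of the 226 pairs whose gap is called at B3LYP-D3(BJ)/def2-SVP, the order is kept at B3LYP-D3(BJ)/def2-TZVP by 183, turned round by 1 and too close to call for 42; this pair is among those counted.

As for a further pair of this class, the gap at B3LYP-D3(BJ)/def2-TZVP is estimated as the gap at B3LYP-D3(BJ)/def2-SVP, plus or minus 0.7 kcal/mol in eight cases of ten; a single barrier is another matter: its median move, 3.9 kcal/mol, is at least twice the gap's, 0.3 kcal/mol; how true either level is lies outside these numbers.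

For this pair the gap's move is 0.3 kcal/mol: within the 0.7 kcal/mol of eight in ten; and the order stands: the lower barrier is the tert-butoxy member's at B3LYP-D3(BJ)/def2-SVP and at B3LYP-D3(BJ)/def2-TZVP.

How often such an estimate holds was counted on some computed cases of the class; for further cases it may hold less often.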